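Start with the bonds in `[C:4]([O-:2])(=O)CN(C(=O)c1c(ccc2c1ccc(OC)c2C(F)(F)F)OC)C.c1cc([CH2:3][Br:7])ccc1F>>c1(ccc(F)cc1)[CH2:3][O:2][C:4](=O)CN(C(c1c(ccc2c(c(ccc21)OC)C(F)(F)F)OC)=O)C.[Br-:7]`. O2-C3 forms and C3-Br7 breaks, and you can read both off the labels. The step is a halide displacement at carbon by a carboxylate. What sits on the reacting atoms? O2 carries the formal negative charge and is bonded to C4, which bears a second oxygen and a methylene group joined to the amide nitrogen. C3 is a methylene carbon: it holds two hydrogens, Br7 and a benzene ring with a fluorine opposite C3.

What are the bond lengths on the two drawn sides? The fluorobenzyl bromide has C3-Br7 of length 1.98 Å in the path's first minimum, and the ester product has O2-C3 measuring 1.45 Å in the path's last minimum. Now the saddle point. How do O2, C3 and Br7 line up there? The computation gives an angle O2-C3-Br7 of 165° at the transition state, with lengths of 2.06 Å for O2-C3 and 2.46 Å for C3-Br7 at the saddle point.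

Lengths leave you with a question: how much bond is there at each site? GFN2-xTB yielded the Wiberg bond orders and the charges. The computed structure has an O2-C3 bond order of 0.28 in the transition state and a C3-Br7 bond order of 0.51. And the bond between O2 and C4, which the drawing shows as single on both sides? For that one you find a C4-O2 bond order of 1.40. Which partner gives electrons? The substrate has given up charge at the transition state, and the fluorobenzyl bromide has taken up charge at the saddle point.

How high is the step, then? The source of both geometries and energies is a neural network potential named OrbMol v2. For the energy, gas-phase electronic energy is meant, counted from the two partners' complex, where nothing else is named. For this step the calculation gives a barrier of 15.9 kcal/mol. A single initial conformer lies behind the barrier. The potential was built to copy ωB97M-V/def2-TZVPD.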